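What can you say about this barrier before anything is computed for this molecule? Start where you can start with bare eyes, at the drawings.

The reactant is `C[c:3]1[cH:4]o[c:8](N)[c:7]1C`. You see a ring of five atoms, one of them oxygen. C8 carries the amino group and is joined to the ring oxygen. C4 carries a hydrogen and is joined to the same oxygen from the other side. C7 and C3 hold one methyl group apiece and close the carbon side of the ring.

The product is `C[C:3]1=[C:7](C)[C:8]2(N)O[CH:4]21`. Which bond is new? C8-C4 forms. Both atoms were already tied to the oxygen, so the new bond closes a ring of three atoms: C8, the oxygen and C4. The same bond also closes a ring of four carbons, C3, C7, C8 and C4, and the two small rings are fused along it. What happens to the carbon chain between the two ends? C8-C7 drops to a single bond. C7-C3 rises to a double bond. C3-C4 drops to a single bond. Nothing breaks, and one molecule turns into one molecule.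

Now you need an energy, and a convention for it comes along: energies are given in electronic energy at ωB97M-V/def2-TZVP//B3LYP-D3(BJ)/def2-SVP in the gas phase, unless something else is named, and a barrier is counted from the minimum at the reactant end of the path. How high is the climb for this molecule? The calculation finds an 85.2 kcal/mol barrier in electronic energy above the minimum at the reactant end of the path at ωB97M-V/def2-TZVP//B3LYP-D3(BJ)/def2-SVP in the gas phase. And where does the path end? The bicyclic product lies at a reaction energy of 60.9 kcal/mol in electronic energy between the minima at the two ends of the path at ωB97M-V/def2-TZVP//B3LYP-D3(BJ)/def2-SVP in the gas phase. As for the place of the saddle point on the way, this is a central transition state.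

Go back to the opening question. Imagine you had relatives of this reaction and nothing else. What makes them relatives, and how many were counted?

The members of the class share this much: C8-C4 forms, and C8-C7 and C7-C3 and C3-C4 change their bond order, from one reactant molecule, in the RGD1 data set, computed anew at B3LYP-D3(BJ)/def2-SVP. Nothing else is shared by rule. The numbers of the class are counted over the 39 reactions of this class from the RGD1 data set that we have computed anew, each with a path of our own that joins its two ends.

Where do their barriers lie? The anchor is a median barrier of the class of 86.2 kcal/mol in electronic energy above the minimum at the reactant end of the path. The spread around it runs from a 10th-percentile barrier of the class of 75.5 kcal/mol to a 90th-percentile barrier of the class of 91.3 kcal/mol. For the other end of the path, the count yields a median reaction energy of the class of 57.2 kcal/mol in electronic energy.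

How did that way of estimating do for our molecule? Here the class card's estimate of 86.3 kcal/mol for the barrier in electronic energy above the minimum at the reactant end of the path at ωB97M-V/def2-TZVP//B3LYP-D3(BJ)/def2-SVP in the gas phase, made without this reaction, came out 1.1 kcal/mol too high. How does it do across the counted reactions? There you find a mean absolute error of 5.7 kcal/mol for the card's own estimate of the barrier in electronic energy (the median of the other members), each member left out in turn.

The same game can be played with geometry. How long is the new bond at the top of the path? The relatives show a median C8-C4 length of 1.86 Å at the transition states of the class, with a 10th-percentile C8-C4 length of 1.82 Å. For our case, the class card's estimate of 1.86 Å for C8-C4 at the transition state, made without this reaction, came out exactly right. The optimised saddle point of this molecule has C8-C4 at 1.86 Å at the transition state.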